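How far does the barrier of this step move between two kinds of calculation, and what can a student carry to a next step of its class?

Let us begin with the groups that sit on the reacting atoms, and for that we need the reaction as drawn: `C[CH2:7][O:3][C:5](=O)[NH:4]O>>C[CH2:7][NH:4]O.O=[C:5]=[O:3]`.

The class of this step gathers steps that start from one molecule, drawn from two public data sets and recomputed alike, in each of which, as here, a carbon-nitrogen bond forms, a carbon-nitrogen bond breaks, a carbon-oxygen bond breaks and a carbon-oxygen single bond becomes a double bond. The sorting looks at the changing bonds and at which of them share an atom, at nothing beyond in the molecule; the members hold up to 10 non-hydrogen atoms.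

The reactant is a carbamate with a hydroxy group on its nitrogen. C7 is the methylene carbon of an ethyl group: it bears a methyl group and two hydrogens, and it is joined to O3. O3 links C7 to C5, the carbonyl carbon, which carries a doubly bonded oxygen besides O3 and N4. N4 bears one hydrogen and the hydroxy group. In this step, C7-N4 forms and C7-O3 breaks. N4-C5 breaks too, and C5-O3 rises to a double bond. At the saddle point the reacting atoms C7, O3, C5 and N4 form a ring of four atoms. The one molecule gives two: a hydroxylamine in which N4 now bears the ethyl group, and carbon dioxide, in which C5 holds two double bonds to oxygen, one of them to O3.

Counted from the minimum at the reactant end of the path: electronic energies, gas phase, geometries from B3LYP-D3(BJ)/def2-SVP throughout. At M06-2X/def2-TZVP this step's barrier is 63.9 kcal/mol, at ωB97M-V/def2-TZVP 59.6 kcal/mol: a move by -4.3 kcal/mol. The 128 steps of its class computed alike show -2.5 kcal/mol in the median for that change, eight of ten between -3.8 kcal/mol and -1.5 kcal/mol: this step lies under the lower end of that span. What carries over to a next step computed alike is the barrier at M06-2X/def2-TZVP plus the class's median, with an allowance of 1.3 kcal/mol, as an estimate of the barrier at ωB97M-V/def2-TZVP: it held in eight of ten or more of these steps. If nothing is added, this step's barrier at M06-2X/def2-TZVP is 4.3 kcal/mol off the one at ωB97M-V/def2-TZVP; adding the median gives 61.4 kcal/mol and leaves 1.8 kcal/mol: outside the allowance. The 128 steps counted include this step.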